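`[H]/N=[CH:4]/[CH:9](C)[C:1](=O)O`

Let us start with the ring of four atoms that the reacting centres form at the saddle point: C1, C9, C4 and H4. We draw the whole step as `[H]/N=[CH:4]/[CH:9](C)[C:1](=O)O>>C[CH:9]=[C:4]=N.O=[CH:1]O`. In the reactant `[H]/N=[CH:4]/[CH:9](C)[C:1](=O)O`, C9 carries a methyl group, the carboxylic acid carbon C1 and the imine carbon C4, and C4 in turn holds H4. Going round the ring, C9-C1 breaks and C4-H4 breaks. Across the ring, C1-H4 forms. The remaining edge, C9-C4, rises to a double bond. What leaves is `O=[CH:1]O`, with the former H4 now on C1, and what stays is `C[CH:9]=[C:4]=N`, where C4 is doubly bonded on both sides.

So a hydrogen crosses from C4 to C1 while the carbon skeleton comes apart, all within that one ring. The saddle point and the minima on either side of it are optimised at B3LYP-D3(BJ)/def2-SVP, and every other level is a single point on those structures.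

Now we write our questions on the board. How high is the barrier for such a step? How does the number differ once the dispersion term is left out, and what does it become with another level on the same structures? And where do the products lie against the reactant?

We settle the convention at this point: energies are given in electronic energy at B3LYP-D3(BJ)/def2-SVP in the gas phase, unless something else is named, and a barrier is counted from the minimum at the reactant end of the path.

For the height of the climb, keeping the structures of the saddle point and of the minima on both sides as B3LYP-D3(BJ)/def2-SVP gave them, the barrier in electronic energy above the minimum at the reactant end of the path in the gas phase is 90.7 kcal/mol at B3LYP-D3(BJ)/def2-SVP, 90.4 kcal/mol at B3LYP/def2-SVP and 92.2 kcal/mol at ωB97M-V/def2-TZVP.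

We turn next to the two ends of the path. The geometry's own level yields a 27.8 kcal/mol reaction energy in electronic energy between the minima at the two ends of the path at B3LYP-D3(BJ)/def2-SVP in the gas phase. With the dispersion term left out we obtain a 26.7 kcal/mol reaction energy in electronic energy between the minima at the two ends of the path at B3LYP/def2-SVP//B3LYP-D3(BJ)/def2-SVP in the gas phase. The third level in our list returns a 29.4 kcal/mol reaction energy in electronic energy between the minima at the two ends of the path at ωB97M-V/def2-TZVP//B3LYP-D3(BJ)/def2-SVP in the gas phase.

That leaves the shifts of the barrier against the geometry's own level, taken in the same order. As for the dispersion term, at B3LYP-D3(BJ)/def2-SVP, in electronic energy, the D3(BJ) dispersion term moves the barrier, counted from the minimum at the reactant end of the path, by 0.3 kcal/mol, which counts as about the same. For the remaining level, going from B3LYP-D3(BJ)/def2-SVP to ωB97M-V/def2-TZVP//B3LYP-D3(BJ)/def2-SVP, in electronic energy in the gas phase, raises the barrier, counted from the minimum at the reactant end of the path, by 1.5 kcal/mol.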